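I start with the drawing: `CO[C:4]1=[C:5](c2ccco2)[C@H:7]2CC[C@@H:1]1[C:9]2=[O:3]>>CO[C:4]1=[CH:1]CC[CH:7]=[C:5]1c1ccco1.[C-:9]#[O+:3]`. I read the left side atom by atom. C9 is a carbonyl carbon with O3 on it. C9 is bonded to C1 and to C7, and it forms a bridge across a six-membered ring. That ring runs through C1, C4, C5, C7 and two methylene groups. C4 and C5 hold its double bond. C4 carries the methoxy group and is bonded to C1. C5 carries the furan ring and is bonded to C7. C1 and C7 each bear one hydrogen.

Now the right side. I see a six-membered ring with two double bonds, and carbon monoxide beside it. Two bonds must break: C7-C9 and C1-C9. C9 and O3 leave as one molecule, and C9-O3 rises to a triple bond. C4-C1 rises to a double bond. C7-C5 rises to a double bond. C5-C4 drops to a single bond.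

The step drawn here, read from left to right, is a cheletropic loss of carbon monoxide from a cyclic ketone to a diene.

That settles what changes. Three questions stay open. How high is the saddle point? What does the step cost from end to end? How far apart do the barriers lie when I change the level on the same structures?

I fix my frame. The setting, unless another is named: electronic energy, B3LYP-D3(BJ)/def2-SVP, the gas phase, with a barrier measured from the reactant at its lowest located minimum. The saddle point and the minima on both sides were optimised at B3LYP-D3(BJ)/def2-SVP. Every other level here is a single point on those structures.

I begin at the level of the optimisation. For this step the calculation finds a barrier of 34.2 kcal/mol above the reactant at its lowest located minimum, in electronic energy at B3LYP-D3(BJ)/def2-SVP in the gas phase. Beside it I note an 11.0 kcal/mol reaction energy between the separate, relaxed molecules of the two sides, in electronic energy at B3LYP-D3(BJ)/def2-SVP in the gas phase.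

Now I go through the other names, one at a time. I take B3LYP/def2-SVP next. The step carries a barrier of 35.0 kcal/mol above the reactant at its lowest located minimum, in electronic energy at B3LYP/def2-SVP//B3LYP-D3(BJ)/def2-SVP in the gas phase. Its two sides stand at a 7.0 kcal/mol reaction energy between the separate, relaxed molecules of the two sides, in electronic energy at B3LYP/def2-SVP//B3LYP-D3(BJ)/def2-SVP in the gas phase. In electronic energy in the gas phase, the change from B3LYP-D3(BJ)/def2-SVP to B3LYP/def2-SVP//B3LYP-D3(BJ)/def2-SVP moves the barrier, counted from the reactant at its lowest located minimum, by 0.8 kcal/mol: the two values count as about the same.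

I move on to M06-2X/def2-TZVP, which has another name and another basis set. Here I write down a barrier of 35.1 kcal/mol above the reactant at its lowest located minimum, in electronic energy at M06-2X/def2-TZVP//B3LYP-D3(BJ)/def2-SVP in the gas phase. I add a 4.5 kcal/mol reaction energy between the separate, relaxed molecules of the two sides, in electronic energy at M06-2X/def2-TZVP//B3LYP-D3(BJ)/def2-SVP in the gas phase. In electronic energy in the gas phase, the change from B3LYP-D3(BJ)/def2-SVP to M06-2X/def2-TZVP//B3LYP-D3(BJ)/def2-SVP moves the barrier, counted from the reactant at its lowest located minimum, by 0.9 kcal/mol: the two values count as about the same.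

One name remains: ωB97X-D/def2-SVP. I write down a barrier of 42.6 kcal/mol above the reactant at its lowest located minimum, in electronic energy at ωB97X-D/def2-SVP//B3LYP-D3(BJ)/def2-SVP in the gas phase. I add a 14.9 kcal/mol reaction energy between the separate, relaxed molecules of the two sides, in electronic energy at ωB97X-D/def2-SVP//B3LYP-D3(BJ)/def2-SVP in the gas phase. In electronic energy in the gas phase, the change from B3LYP-D3(BJ)/def2-SVP to ωB97X-D/def2-SVP//B3LYP-D3(BJ)/def2-SVP raises the barrier, counted from the reactant at its lowest located minimum, by 8.4 kcal/mol.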